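`CO[CH:7]=[C:6]=O.COC(C)=[C:9]=[O:4]`

The forecaster reasoned, mistakenly, that the methoxy group on C7 would raise the electron density at that carbon through the oxygen lone pair, which in fact pushes density toward the far carbon, C6. On that premise it took C7 to be a good nucleophile toward the electrophilic central carbon C9 of the other molecule, though C7 really owes its nucleophilicity to the ketene oxygen on C6.

What does the drawing itself say? As drawn, from left to right, this step is a [2+2] cycloaddition of two ketenes to a 4-alkylidene beta-lactone (the diketene type). Partner A is `CO[CH:7]=[C:6]=O`, which bears C6 and C7, and partner B is `COC(C)=[C:9]=[O:4]`, which bears O4 and C9. Two bonds form, C7-C9 and C6-O4. C7-C6 drops to a single bond in the product, and C9-O4 drops to a single bond as well. The product is drawn with a four-membered ring, and its exocyclic alkene carries a methyl group and a methoxy group.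

How far should each new bond have come at the saddle point? The forecaster argued that the methyl and methoxy groups of partner B would stabilise the negative charge developing on O4 once C9 came under attack, which is mistaken as an argument from conjugation: both groups donate into the alkene, though methoxy also withdraws inductively. It reasoned that the oxygen would be conjugated through the exocyclic alkene to the methoxy-bearing carbon. The forecaster expected a strongly asynchronous path with zwitterion-like character. It expected C7-C9 to be well advanced at the transition state and C6-O4 to be only beginning to form. Ring closure should then come with O4 swinging onto C6, a carbon expected to be electrophilic.

How high should the climb be? The forecaster judged both partners to be electron-rich ketenes. From its premise about the lone pair, it reasoned that the methoxy group on C7 would lower the cost of the initial attack. From its premise about the charge on O4, it argued that partner B would stabilise the charge separation. It expected the encounter complex to be weakly bound. It concluded that the barrier counted from that complex should be eased by both effects.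

What should the saddle point look like as a whole? The forecaster pictured it between reactant and product in geometry. It expected one bond to be partly formed and the other to be still long. It concluded that the transition state would be central.

The calculation can now take these questions in turn, and the energy comes first. Energies are given in electronic energy at ωB97M-V/def2-TZVP//B3LYP-D3(BJ)/def2-SVP in the gas phase, unless something else is named, and a barrier is counted from the complex of the two partners. The step as a whole carries a reaction energy of -44.6 kcal/mol in electronic energy between the minima at the two ends of the path at ωB97M-V/def2-TZVP//B3LYP-D3(BJ)/def2-SVP in the gas phase. With the saddle point and the minima on both sides kept as optimised at B3LYP-D3(BJ)/def2-SVP, the barrier in electronic energy above the complex of the two partners in the gas phase comes to 10.3 kcal/mol at B3LYP-D3(BJ)/def2-SVP, 9.8 kcal/mol at B3LYP/6-31G(d), 10.9 kcal/mol at M06-2X/6-31G(d), 12.8 kcal/mol at ωB97X-D/def2-TZVP and 11.8 kcal/mol at ωB97M-V/def2-TZVP. The blind forecast of 22.0 kcal/mol for the barrier in electronic energy above the complex of the two partners at ωB97M-V/def2-TZVP//B3LYP-D3(BJ)/def2-SVP in the gas phase lies 10.2 kcal/mol over the calculated value.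

What motion carries the two molecules across the saddle point? The optimised structure has a single imaginary frequency of 334i cm-1. Of the stretching of the two forming bonds in the imaginary mode, C7-C9 makes up 62%.

Where does the new carbon-carbon bond stand? The path ends with a C7-C9 distance of 1.52 Å at the product end of the path, and the saddle point has a C7-C9 distance of 2.04 Å at the transition state. The forecast of 2.10 Å for C7-C9 is 0.06 Å longer than the calculated value and counts as a hit.

And the new carbon-oxygen bond, on the other side of the ring? Here the path ends with a C6-O4 distance of 1.39 Å at the product end of the path, and the saddle point has a C6-O4 distance of 2.35 Å at the transition state. The forecast of 2.40 Å for C6-O4 is 0.05 Å longer than the calculated value and counts as a hit.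

What remains is the look of the saddle point as a whole, and for that the bonds need a measure of progress. The charges are IAO charges and the bond orders are of Wiberg's kind, in the IAO basis, at B3LYP-D3(BJ)/def2-SVP. The saddle point carries a C7-C9 bond order of 0.35 at the transition state and a C6-O4 bond order of 0.13. The two bonds drawn double in the partners stand at a C7-C6 bond order of 1.31 and a C9-O4 bond order of 1.63. C7-C9 has made 36% of its change in bond order, and C6-O4 has made 13% of its change in bond order. On average the two forming bonds stand at 24% of their change in bond order. The blind forecast that the transition state would be central does not hold: this is an early transition state.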